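`CS[C:2](=[S:6])[O:7][C:3]1(C(=O)C(F)(F)F)CC[CH2:1]1`

Student: How high is the barrier of this step, when one saddle point can be quoted as several different numbers?

Tutor: Start with what is drawn. The reactant holds a four-membered carbon ring. C3 carries O7 and a trifluoroacetyl group. C1, the ring neighbour of C3, is a methylene carbon that holds H1. O7 is joined to C2, which bears a methylthio group and a double bond to S6. The step as drawn is `CS[C:2](=[S:6])[O:7][C:3]1(C(=O)C(F)(F)F)CC[CH2:1]1>>CS[C:2]([SH:6])=[O:7].O=C(C(F)(F)F)[C:3]1=[CH:1]CC1`. As drawn, from left to right, this step is a Chugaev elimination. H1-S6 forms. H1-C1 and C3-O7 break. C1-C3 rises to a double bond, O7-C2 rises to a double bond, and C2-S6 drops to a single bond. At the transition state the reacting atoms form a ring of six atoms.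

The forecaster reasoned that a carbon-hydrogen bond would have to break in concert with a carbon-oxygen bond. It argued that a double bond inside the small ring should raise the barrier. The forecaster judged that trading the carbon-sulfur double bond for a stronger carbonyl should pay, and that a new sulfur-hydrogen bond should pay too. It concluded that the step should release energy on balance.

Before any number, one convention: unless the sentence names something else, read every energy as electronic energy at ωB97M-V/def2-TZVP on geometries from B3LYP-D3(BJ)/def2-SVP in the gas phase and every barrier as measured from the reactant at its lowest located minimum. The saddle point then stands at a barrier of 43.1 kcal/mol at ωB97M-V/def2-TZVP//B3LYP-D3(BJ)/def2-SVP in the gas phase, in electronic energy, above the reactant at its lowest located minimum. The blind forecast of 33.0 kcal/mol for the barrier in electronic energy above the reactant at its lowest located minimum at ωB97M-V/def2-TZVP//B3LYP-D3(BJ)/def2-SVP in the gas phase was 10.1 kcal/mol too low.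

Now go through the kinds of energy, one at a time. Zero-point energy brings a barrier of 39.2 kcal/mol at ωB97M-V/def2-TZVP//B3LYP-D3(BJ)/def2-SVP in the gas phase, in electronic energy with zero-point energy, above the reactant at its lowest located minimum. Enthalpy brings a barrier of 39.4 kcal/mol at ωB97M-V/def2-TZVP//B3LYP-D3(BJ)/def2-SVP in the gas phase, in enthalpy, above the reactant at its lowest located minimum. Free energy comes to a barrier of 38.9 kcal/mol at ωB97M-V/def2-TZVP//B3LYP-D3(BJ)/def2-SVP in the gas phase, in free energy (harmonic, 1 atm), above the reactant at its lowest located minimum. Grimme's treatment of the low modes gives a barrier of 39.0 kcal/mol at ωB97M-V/def2-TZVP//B3LYP-D3(BJ)/def2-SVP in the gas phase, in free energy (low modes after Grimme, 1 atm), above the reactant at its lowest located minimum.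

A standard state is the reference to which a free energy is tied: a fixed pressure for a gas, a fixed molarity for a dissolved species. On the molar footing the calculation has a barrier of 38.9 kcal/mol at ωB97M-V/def2-TZVP//B3LYP-D3(BJ)/def2-SVP in the gas phase, in free energy (harmonic, 1 M), above the reactant at its lowest located minimum. With the low modes treated the same way, it has a barrier of 39.0 kcal/mol at ωB97M-V/def2-TZVP//B3LYP-D3(BJ)/def2-SVP in the gas phase, in free energy (low modes after Grimme, 1 M), above the reactant at its lowest located minimum.

Next, the starting point of the count. Every barrier so far starts from the reactant at its lowest located minimum. The path itself begins at a minimum of its own, and from there the calculation has a barrier of 38.9 kcal/mol at ωB97M-V/def2-TZVP//B3LYP-D3(BJ)/def2-SVP in the gas phase, in electronic energy, above the minimum at the reactant end of the path.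

Last, where the step leads. The step has a 13.1 kcal/mol reaction energy at ωB97M-V/def2-TZVP//B3LYP-D3(BJ)/def2-SVP in the gas phase, in electronic energy, between the separate, relaxed molecules of the two sides. The blind forecast of -5.0 kcal/mol for the reaction energy in electronic energy between the separate, relaxed molecules of the two sides at ωB97M-V/def2-TZVP//B3LYP-D3(BJ)/def2-SVP in the gas phase was 18.1 kcal/mol too low. The path has a 3.3 kcal/mol reaction energy at ωB97M-V/def2-TZVP//B3LYP-D3(BJ)/def2-SVP in the gas phase, in electronic energy, between the minima at the two ends of the path. The same path carries a 2.0 kcal/mol reaction energy at B3LYP-D3(BJ)/def2-SVP in the gas phase, in electronic energy, between the minima at the two ends of the path.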